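The methyl member is drawn as `C1C[N+:2]([O-:4])=[CH:6]C1.C/[CH:7]=[CH:8]/C>>C[C@@H:7]1[C@H:6]2CCC[N:2]2[O:4][C@H:8]1C`, and the formyl member as `C1C[N+:2]([O-:4])=[CH:6]C1.C/[CH:8]=[CH:7]/C=O>>C[C@H:8]1[O:4][N:2]2CCC[C@H:6]2[C@@H:7]1C=O`.

The two reactions drawn here belong to one class: read from left to right, each is a 1,3-dipolar cycloaddition of a nitrone to an alkene.

The two drawings differ at one place, the group on C7: a methyl group in the methyl member, a formyl group in the formyl member. Everything else is shared. In both members the nitrone is a five-membered ring in which N2 and C6 are joined by a double bond and three methylene carbons close the ring; N2 carries a formal positive charge and its oxygen, O4, a formal negative charge. The alkene partner has its double bond between C7 and C8, trans as drawn, and C8 bears a methyl group. Two bonds form in each reaction, C6-C7 and O4-C8, and none breaks. C6-N2 drops to a single bond, and C7-C8 drops to a single bond. The varied group stands directly on C7, an atom of the new bond C6-C7. Each product is a bicyclic isoxazolidine: a new five-membered ring of O4, N2, C6, C7 and C8 shares the C6-N2 bond with the original ring, and neither N2 nor O4 carries a formal charge.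

Two barriers that lie 1.0 kcal/mol or less apart count as too close to call; for either member a barrier is the height above the separated molecules; every barrier below is an electronic energy at B3LYP-D3(BJ)/def2-SVP; one set of geometries, from the gas phase, serves both media. Where a member can go endo or exo, its exo transition state is the one taken; the endo paths are not compared here.

In the gas phase the barrier is 10.7 kcal/mol for the methyl member and 3.8 kcal/mol for the formyl member: the two lie 6.9 kcal/mol apart, and the formyl member has the lower barrier.

The methyl member comes to a barrier of 13.8 kcal/mol in a conductor-like polarizable continuum model of acetonitrile, the formyl member to one of 7.1 kcal/mol: the two lie 6.7 kcal/mol apart, and the formyl member has the lower barrier.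

Between the gas phase and the conductor-like model of acetonitrile the two barriers move by +3.1 kcal/mol (the methyl member) and +3.3 kcal/mol (the formyl member); the gap, the formyl member's barrier less the methyl member's, goes from -6.9 kcal/mol to -6.7 kcal/mol: a move of 0.2 kcal/mol.

Over 211 counted pairs, made of 286 reactions of this class, the median size of a barrier's move is 3.0 kcal/mol, that of a gap's move 0.5 kcal/mol; 1.0 kcal/mol or less is the move of eight gaps in ten; where the gap is called in the gas phase, in 136 pairs, the order holds in the conductor-like model of acetonitrile in 115, turns in 2 and is too close to call in 19; this pair is among those counted.

Where a further pair of the class comes in, the gap in the conductor-like model of acetonitrile is usually found within 1.0 kcal/mol of the gap in the gas phase; against a gap's 0.5 kcal/mol, a barrier's own median move is 3.0 kcal/mol: twice as much or more; what is counted is what the change of medium does to a pair's gap, not the error of the continuum model.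

Worked on this pair: a move of 0.2 kcal/mol, within the allowance of 1.0 kcal/mol; the pair's order holds: the formyl member has the lower barrier in the gas phase and in the conductor-like model of acetonitrile.

How often such an estimate holds was counted on some computed cases of the class; for further cases it may hold less often.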